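Let us start with what is drawn on the board. The five-membered ring `CO[c:7]1[cH:6][cH:1]o[cH:3]1` carries a methoxy group on C7, next to the ring carbon C3, while C1 and C6 each bear a hydrogen. In `COC(=O)[CH:9]=[CH2:8]` the ester group sits on C9, and C8 is a plain methylene end. Two bonds form, C1-C9 and C3-C8, and we arrive at the bicyclic `COC(=O)[C@H:9]1[C@@H:1]2O[C@@H:3]([C:7](OC)=[CH:6]2)[CH2:8]1`. Along the way C9-C8, C1-C6 and C3-C7 drop to single bonds, and C6-C7 rises to a double bond. The reacting atoms make a ring of six atoms at the transition state, in the endo shape, with the ester carbonyl group s-cis to the reacting C9-C8 double bond.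

How high is the climb? The forecaster reasoned that the five-membered ring gives up a special stabilisation as it reacts, which should keep the barrier above that of an open-chain diene. The methoxy group was expected to close the frontier gap toward the acrylate and bring the barrier down again somewhat. The energy released would be set by trading two pi bonds for two sigma bonds against that lost stabilisation, and the forecaster thought that the methoxy group changes it hardly at all.

Before we write an energy we fix our convention: barriers are counted from the separated molecules; unless something else is named they are given in electronic energy, in the gas phase, at ωB97M-V/def2-TZVP//B3LYP-D3(BJ)/def2-SVP. For this saddle point we then write down an 11.6 kcal/mol barrier in electronic energy above the separated molecules at ωB97M-V/def2-TZVP//B3LYP-D3(BJ)/def2-SVP in the gas phase. On that height, the blind forecast of 18.0 kcal/mol for the barrier in electronic energy above the separated molecules at ωB97M-V/def2-TZVP//B3LYP-D3(BJ)/def2-SVP in the gas phase lies 6.4 kcal/mol over the calculated value. Across the whole step the calculation finds a -21.1 kcal/mol reaction energy in electronic energy between the separate, relaxed molecules of the two sides at ωB97M-V/def2-TZVP//B3LYP-D3(BJ)/def2-SVP in the gas phase. The blind forecast of -14.0 kcal/mol for the reaction energy in electronic energy between the separate, relaxed molecules of the two sides at ωB97M-V/def2-TZVP//B3LYP-D3(BJ)/def2-SVP in the gas phase lies 7.1 kcal/mol over the calculated value.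

Now we move the starting point of the count. From the other zero the same saddle point stands as a 16.1 kcal/mol barrier in electronic energy above the complex of the two partners at ωB97M-V/def2-TZVP//B3LYP-D3(BJ)/def2-SVP in the gas phase.

Then we keep the geometries and change the level: on the geometries optimised at B3LYP-D3(BJ)/def2-SVP, the saddle point's and those of the minima on both sides, the barrier in electronic energy above the separated molecules in the gas phase comes to 5.9 kcal/mol at B3LYP-D3(BJ)/def2-SVP, 14.9 kcal/mol at B3LYP/6-31G(d), 10.4 kcal/mol at B3LYP-D3(BJ)/def2-TZVP, 12.9 kcal/mol at ωB97X-D/def2-TZVP and 11.6 kcal/mol at ωB97M-V/def2-TZVP. Against the geometry's own level we can note each shift. For the plain functional, in electronic energy in the gas phase, the change from B3LYP-D3(BJ)/def2-SVP to B3LYP/6-31G(d)//B3LYP-D3(BJ)/def2-SVP raises the barrier, counted from the separated molecules, by 9.0 kcal/mol. With the triple-zeta basis, in electronic energy in the gas phase, the change from B3LYP-D3(BJ)/def2-SVP to B3LYP-D3(BJ)/def2-TZVP//B3LYP-D3(BJ)/def2-SVP raises the barrier, counted from the separated molecules, by 4.4 kcal/mol. And for the range-separated one, in electronic energy in the gas phase, the change from B3LYP-D3(BJ)/def2-SVP to ωB97X-D/def2-TZVP//B3LYP-D3(BJ)/def2-SVP raises the barrier, counted from the separated molecules, by 6.9 kcal/mol.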